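`C1C[C:8](=[O+:4][O-:7])C1.Fc1cc(F)cc(C[SH:6])c1`

At one reacting centre stands C8, one of the four carbon atoms of a cyclobutane ring, with a methylene group on each side; at the other stands the sulfur S6, which bears the hydrogen H6 and a methylene group attached to a benzene ring: `C1C[C:8](=[O+:4][O-:7])C1.Fc1cc(F)cc(C[SH:6])c1>>Fc1cc(F)cc(C[S:6][C:8]2([O:4][OH:7])CCC2)c1`. As drawn, from left to right, this step is an addition of the S-H bond of a single thiol molecule across a carbonyl oxide, computed in the gas phase. In the carbonyl oxide, C8 is doubly bonded to O4, and O4 is singly bonded to the terminal oxygen O7. As drawn, O4 carries a formal positive charge and O7 a formal negative charge. The thiol has two fluorine atoms on its benzene ring, each meta to the ring position that holds the methylene group, and the two are also meta to each other. The product side holds a single molecule, `[OH:7][O:4][C:8]1([S:6]Cc2cc(F)cc(F)c2)CCC1`, with no formal charges. In it, C8-S6 forms as a new bond, and S6 becomes a thioether sulfur between C8 and the methylene group. The S6-H6 bond breaks: H6 leaves the sulfur and passes to the terminal oxygen, where O7-H6 forms as a new bond. C8-O4 drops to a single bond. C8 then bears four single bonds, to S6, to O4 and to its two methylene neighbours in the ring. O4 and O7 make up a hydroperoxide group, attached through O4 to the same carbon as the sulfur.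

Electronic energies in the gas phase are used throughout; each reaction energy is taken between the separate, relaxed molecules of the two sides; one set of geometries, optimised at B3LYP-D3(BJ)/def2-SVP, serves both levels. For this step the calculation gives a reaction energy of -51.8 kcal/mol at M06-2X/def2-TZVP and of -51.1 kcal/mol at ωB97M-V/def2-TZVP; that is a shift of +0.7 kcal/mol. Over 92 counted steps of this class, the shift has a median of +0.9 kcal/mol, eight of ten from +0.7 kcal/mol to +1.2 kcal/mol; this step, one of those counted, lies at the lower end of that span. Given a further step of the class, add 0.9 kcal/mol to its reaction energy at M06-2X/def2-TZVP to estimate the one at ωB97M-V/def2-TZVP, give or take 0.3 kcal/mol, as far as that span reaches from the median; it is the shift's spread that the margin measures: how near either level comes to the true value is another matter. Applied to this step, the rule turns -51.8 kcal/mol into -50.9 kcal/mol (plus 0.9 kcal/mol); at ωB97M-V/def2-TZVP the calculation gives -51.1 kcal/mol, 0.2 kcal/mol away, inside the margin; taken over unchanged, the value at M06-2X/def2-TZVP would lie 0.7 kcal/mol from the one at ωB97M-V/def2-TZVP.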